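What does "the barrier" mean for this step, and how high is it?

Let us begin with the drawing: `CC(C)(C)[O-:6].CC(C)[CH2:3][Br:8]>>CC(C)[CH2:3][O:6]C(C)(C)C.[Br-:8]`. On the left, O6 carries the negative charge and is bonded to a carbon that bears three methyl groups. C3 is a methylene carbon, bonded to Br8 and to a carbon bearing two methyl groups and one hydrogen. O6-C3 forms and C3-Br8 breaks, and the bromine leaves as bromide.

As drawn, from left to right, this step is a bimolecular nucleophilic substitution of an alkyl halide by an anion.

What would one guess from these groups alone? The forecaster reasoned that the three methyl groups next to O6 would stand in the way of its approach to C3. The branch next to C3 should obstruct that approach as well. Both effects were expected to lift the barrier above that of a methyl or unbranched ethyl substrate. The forecaster assumed that the continuum would do little for the reactant complex.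

The forecaster judged the new oxygen-carbon bond to be stronger than the broken carbon-bromine bond. The negative charge should also rest more comfortably on the large bromide than on the small alkoxide oxygen. The step should therefore run strongly downhill. The branched groups of the ether were expected to trim the energy released somewhat.

Now for the height itself, and to speak of a height we need a convention: unless the sentence names something else, read every energy as electronic energy at ωB97M-V/def2-TZVP on geometries from B3LYP-D3(BJ)/ma-def2-SVP (with p functions on hydrogen) in a conductor-like polarizable continuum model of acetonitrile and every barrier as measured from the separated molecules; the geometries were optimised in that medium too. The calculation arrives at a 5.5 kcal/mol barrier at ωB97M-V/def2-TZVP//B3LYP-D3(BJ)/ma-def2-SVP (with p functions on hydrogen) in a conductor-like polarizable continuum model of acetonitrile, in electronic energy, above the separated molecules. The blind forecast of 25.0 kcal/mol for the barrier in electronic energy above the separated molecules at ωB97M-V/def2-TZVP//B3LYP-D3(BJ)/ma-def2-SVP (with p functions on hydrogen) in a conductor-like polarizable continuum model of acetonitrile proved 19.5 kcal/mol too high.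

That count starts from two molecules apart. The two partners can also settle into a complex, the minimum at the reactant end of the path, and that gives a second starting point. The same saddle point then carries an 8.9 kcal/mol barrier at ωB97M-V/def2-TZVP//B3LYP-D3(BJ)/ma-def2-SVP (with p functions on hydrogen) in a conductor-like polarizable continuum model of acetonitrile, in electronic energy, above the complex of the two partners.

The level used for the geometries offers the same comparison. Counted from the complex of the two partners the barrier in electronic energy at B3LYP-D3(BJ)/ma-def2-SVP (with p functions on hydrogen) in a conductor-like polarizable continuum model of acetonitrile is 2.6 kcal/mol higher than counted from the separated molecules. The depth of the complex is no sharp number here: in a double-zeta basis close partners borrow each other's basis functions, and that lowers both the complex and the transition state by a few kcal/mol against the separated molecules.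

The second choice to look at is the level of theory. With the saddle point and the minima on both sides kept as optimised at B3LYP-D3(BJ)/ma-def2-SVP (with p functions on hydrogen), the barrier in electronic energy above the separated molecules in a conductor-like polarizable continuum model of acetonitrile comes to 4.7 kcal/mol at B3LYP-D3(BJ)/ma-def2-SVP (with p functions on hydrogen), 6.5 kcal/mol at M06-2X/def2-TZVP, 4.8 kcal/mol at PBE0-D3(BJ)/def2-TZVP, 6.6 kcal/mol at ωB97X-D/def2-TZVP and 5.5 kcal/mol at ωB97M-V/def2-TZVP.

That leaves the question of where the step leads. The step has a reaction energy of -53.8 kcal/mol at ωB97M-V/def2-TZVP//B3LYP-D3(BJ)/ma-def2-SVP (with p functions on hydrogen) in a conductor-like polarizable continuum model of acetonitrile, in electronic energy, between the separate, relaxed molecules of the two sides. The blind forecast of -22.0 kcal/mol for the reaction energy in electronic energy between the separate, relaxed molecules of the two sides at ωB97M-V/def2-TZVP//B3LYP-D3(BJ)/ma-def2-SVP (with p functions on hydrogen) in a conductor-like polarizable continuum model of acetonitrile proved 31.8 kcal/mol too high. The path has a reaction energy of -53.3 kcal/mol at ωB97M-V/def2-TZVP//B3LYP-D3(BJ)/ma-def2-SVP (with p functions on hydrogen) in a conductor-like polarizable continuum model of acetonitrile, in electronic energy, between the minima at the two ends of the path. The calculation also gives a reaction energy of -50.8 kcal/mol at B3LYP-D3(BJ)/ma-def2-SVP (with p functions on hydrogen) in a conductor-like polarizable continuum model of acetonitrile, in electronic energy, between the minima at the two ends of the path.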